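What does it take to run this step, `C[C:8](C)=[N+:1](C(F)(F)F)[BH3-:9]>>C[CH:8](C)[N:1](C(F)(F)F)[BH2:9]`?

Begin with the bonds: H9-C8 has to form and B9-H9 has to break. The step drawn here, read from left to right, is a hydride shift from boron to carbon in the Lewis adduct of a borane and an imine. The step starts from the Lewis adduct of the borane and the imine, and the B-N bond stays; the saddle point and the path are computed here for that adduct alone, in the gas phase.

Now read the drawing around those atoms. C8 carries two methyl groups and is double-bonded to N1, which bears the formal positive charge and the trifluoromethyl group. B9 bears the formal negative charge and three hydrogens, H9 among them. On the right, C8-N1 drops to a single bond, C8 holds the former H9, and both formal charges are gone.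

So how far apart are the atoms at the saddle point, and where does H9 stand between B9 and C8? The calculation locates a saddle point with a single imaginary frequency of 260i cm-1, and the optimised structure has lengths of 2.05 Å for H9-C8 and 1.25 Å for B9-H9 at the transition state. For comparison, the reactant end has B9-H9 at 1.22 Å at the reactant end of the path, and the product end has H9-C8 at 1.10 Å at the product end of the path. What moves in the imaginary mode? H9-C8 makes up 99% of the stretching of the two forming and breaking bonds in the imaginary mode, and B9-H9 makes up 1% of the stretching of the two forming and breaking bonds in the imaginary mode.

Bond orders are Wiberg bond orders in the IAO basis and charges are IAO charges, at B3LYP-D3(BJ)/def2-SVP. How far has each bond come? The saddle point has an H9-C8 bond order of 0.07 at the transition state and a B9-H9 bond order of 0.84. H9-C8 has made 7% of its change in bond order, and B9-H9 has made 13% of its change in bond order. The two forming and breaking bonds have made 10% of their change in bond order on average. Around these two bonds, the same structure has a C8-N1 bond order of 1.39 and a B9-N1 bond order of 0.66.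

What happens to the charge on the atoms at either end of the moving hydrogen? B9 carries -0.37 e on B9 at the reactant end of the path and -0.28 e on B9 at the transition state. C8 carries 0.26 e on C8 at the reactant end of the path and 0.33 e on C8 at the transition state.

Where does that put the saddle point between reactant and product? The transition state is early, and the path runs in one stage.

How high is the climb, and where does the step end? The level is ωB97X-D/def2-TZVP//B3LYP-D3(BJ)/def2-SVP in the gas phase, the energies are given in electronic energy and a barrier is counted from the minimum at the reactant end of the path, unless something else is named. In the calculation, the climb to the saddle point comes out as a 16.9 kcal/mol barrier in electronic energy above the minimum at the reactant end of the path at ωB97X-D/def2-TZVP//B3LYP-D3(BJ)/def2-SVP in the gas phase. The computed step closes with a -33.1 kcal/mol reaction energy in electronic energy between the minima at the two ends of the path at ωB97X-D/def2-TZVP//B3LYP-D3(BJ)/def2-SVP in the gas phase.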